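One group separates the two reactions. The diene `CS[c:6]1[cH:5][cH:4][cH:3]o1` carries a methylthio group on C6, and the diene `COc1ccco1` carries a methoxy group on that same carbon. Everything else is shared, including the partner `C/[CH:2]=[CH:8]/C#N`, with its methyl group on C2 and its cyano group on C8.

Where does the group sit relative to the reacting atoms? It stands directly on one of them. C6-C8 forms, and C3-C2 forms in the same step. C5-C4 rises to a double bond. C6-C5 drops to a single bond, C4-C3 drops to a single bond, and C8-C2 drops to a single bond. The reacting atoms form a ring of six atoms at the endo transition state of each member. Two questions are open. What does the swap on C6 do to the barrier? And what does it do to each of the two new bonds?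

The barrier comes up for an answer now. The level is ωB97M-V/def2-TZVP//B3LYP-D3(BJ)/def2-SVP in the gas phase and the energies are given in electronic energy, unless something else is named; a barrier is counted from the separated molecules. For the one change on C6, the calculation finds that from the methoxy member to the methylthio member the barrier in electronic energy above the separated molecules at ωB97M-V/def2-TZVP//B3LYP-D3(BJ)/def2-SVP in the gas phase goes up by 2.0 kcal/mol, from 17.7 kcal/mol to 19.7 kcal/mol.

Now the transition states, where the bond orders are of Wiberg's kind, in the IAO basis, at B3LYP-D3(BJ)/def2-SVP. The group stands on C6. The bond to ask about next is C6-C8, and then its partner C3-C2. How long is each with the methylthio group in place? C6-C8 at the transition state of the methylthio member, 2.39 Å, is longer than C3-C2, 1.91 Å. Which of the two has come further? In the optimised structure, at the transition state of the methylthio member, C3-C2 is further along than C6-C8.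

And with the methoxy group on C6? C3-C2 at the transition state of the methoxy member, 1.92 Å, is shorter than C6-C8, 2.40 Å, and C3-C2 is further along than C6-C8 at the transition state of the methoxy member.

How do the two saddle points stand side by side? Here the two members are about the same in the C6-C8 distance, the C3-C2 distance, the mean share of their change in bond order that the two forming bonds have made and the synchronicity, all at the transition state. Where on the path does each one lie? In the calculation, the transition state is central in both members.

Where does each step end? The products are `CS[C@:6]12[CH:5]=[CH:4][C@H:3](O1)[C@H:2](C)[C@H:8]2C#N` and `CO[C@:6]12[CH:5]=[CH:4][C@H:3](O1)[C@H:2](C)[C@H:8]2C#N`, with C6 now bonded to four atoms. For these two ends, the reaction energy in electronic energy between the separate, relaxed molecules of the two sides at ωB97M-V/def2-TZVP//B3LYP-D3(BJ)/def2-SVP in the gas phase for the methylthio member, -14.5 kcal/mol, is higher than that for the methoxy member, -16.6 kcal/mol.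

A second reading of the two barriers closes the comparison: the barrier in electronic energy above the separated molecules at B3LYP-D3(BJ)/def2-SVP in the gas phase for the methoxy member, 14.0 kcal/mol, is lower than that for the methylthio member, 15.3 kcal/mol.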